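Let us put the starting materials on the board and stay there for a moment, at the reactant end, with every bond still as drawn. We have a bromide ion, `[Br-:4]`, and bromoethane, `[CH3:2][CH2:6][Br:8]`. The ion is Br4. In bromoethane, C2 is the methyl carbon and carries H2, C6 is the methylene carbon next to it, and Br8 sits on C6. On the product side we draw `[BrH:4]`, `[CH2:2]=[CH2:6]` and `[Br-:8]`, so the whole event is `[Br-:4].[CH3:2][CH2:6][Br:8]>>[BrH:4].[CH2:2]=[CH2:6].[Br-:8]`.

Reading the two sides against each other, we can list what has to happen. Br4-H2 forms. H2-C2 breaks. C6-Br8 breaks. C2-C6 rises to a double bond. The shape of the transition state in the calculation is anti.

What is open, then? Where along the path does the transition state lie? How high is it? Does the proton leave C2 as it arrives at Br4, or is there a gap between the two events? And where does the departure of Br8 stand relative to the movement of the proton?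

Two conventions go up in the corner of the board. On the bonding side, bond orders are Wiberg bond orders in the IAO basis and charges are IAO charges. On the energy side, what follows is electronic energy at B3LYP-D3(BJ)/ma-def2-SVP (with p functions on hydrogen) in a conductor-like polarizable continuum model of acetonitrile wherever nothing else is named, with each barrier counted from the complex of the two partners; the geometries were optimised in that medium too.

Now we walk. We begin near the start of the stretch and look at three things: the distance from the incoming bromide to the proton, the bond that holds the proton on carbon, and the bond to the leaving bromide. In the computed path, at 2% of the stretch of the path in which the bonds change the electronic energy at B3LYP-D3(BJ)/ma-def2-SVP (with p functions on hydrogen) in a conductor-like polarizable continuum model of acetonitrile is 5.0 kcal/mol above the complex of the two partners, with Br4-H2 at 2.54 Å (bond order 0.04), H2-C2 at 1.11 Å (0.88), C6-Br8 at 2.16 Å (0.88).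

Next we ask about the top. As for its place, the transition state comes at 60% of the stretch of the path in which the bonds change. We look at the same three contacts in the same sequence, proton to bromide, proton to carbon, carbon to leaving group. There, at 60% of the stretch of the path in which the bonds change the electronic energy at B3LYP-D3(BJ)/ma-def2-SVP (with p functions on hydrogen) in a conductor-like polarizable continuum model of acetonitrile is 29.0 kcal/mol above the complex of the two partners, with Br4-H2 at 1.76 Å (bond order 0.45), H2-C2 at 1.39 Å (0.42), C6-Br8 at 2.99 Å (0.15).

That leaves the question of sequence among the three bonds. We take the leaving group against the proton transfer to begin with. Along the path H2-C2 lags behind C6-Br8, and along the path Br4-H2 lags behind C6-Br8. Then the two bonds that share the proton: along the path H2-C2 and Br4-H2 change together. As for the overall shape, along the path the bonds change in one stage.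

Finally the height, written out in full for the board. The path's own top corresponds to a 29.0 kcal/mol barrier in electronic energy above the complex of the two partners at B3LYP-D3(BJ)/ma-def2-SVP (with p functions on hydrogen) in a conductor-like polarizable continuum model of acetonitrile. On the same geometries, the second method we have yields a 35.9 kcal/mol barrier in electronic energy above the complex of the two partners at ωB97M-V/def2-TZVP//B3LYP-D3(BJ)/ma-def2-SVP (with p functions on hydrogen) in a conductor-like polarizable continuum model of acetonitrile.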